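`C1CC1/[CH:9]=[CH:4]/[CH:3]=[CH2:7].O=C[C:1](F)=[CH2:8]`

One position changes in this series: the group on C9 of the diene. Four groups are tried there: cyclopropyl, ethyl, acetoxy and 2-furyl. What exactly is being compared? The drawn reaction of the cyclopropyl member is the place to start: `C1CC1/[CH:9]=[CH:4]/[CH:3]=[CH2:7].O=C[C:1](F)=[CH2:8]>>O=C[C@@:1]1(F)[C@@H:9](C2CC2)[CH:4]=[CH:3][CH2:7][CH2:8]1`.

The dienophile is the same in every member, `[CH2:8]=[C:1](F)C=O`, with fluorine and a formyl group on C1. Two bonds form, C7-C8 and C9-C1, and the reacting atoms make a ring of six atoms at the transition state. C3-C4 rises to a double bond. C7-C3 drops to a single bond, as do C4-C9 and C8-C1. All of this is common to the four members.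

Where, then, does the difference sit? The varied group stands directly on C9, an atom of the new bond C9-C1, while C7 and C8 carry none of it. Read by the atom that joins the group to C9, the four fall into two sets. Cyclopropyl, ethyl and 2-furyl are joined through carbon; acetoxy, in the diene `C=C/C=C/OC(C)=O`, is joined through oxygen. Within the carbon set, cyclopropyl brings a ring of three carbons, ethyl an open chain, and 2-furyl, in the diene `C=C/C=C/c1ccco1`, a ring of five atoms with an oxygen in it.

Does the group shift the climb at all, and by how much? That question needs a stated yardstick. Unless something else is named, barriers are counted from the separated molecules and given in electronic energy, in the gas phase, at ωB97M-V/def2-TZVP//B3LYP-D3(BJ)/def2-SVP.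

Take two groups joined through carbon: the barrier in electronic energy above the separated molecules at ωB97M-V/def2-TZVP//B3LYP-D3(BJ)/def2-SVP in the gas phase for the cyclopropyl member, 15.5 kcal/mol, and that for the ethyl member, 16.2 kcal/mol, are about the same. Next, set the acetoxy group beside the 2-furyl group: the barrier in electronic energy above the separated molecules at ωB97M-V/def2-TZVP//B3LYP-D3(BJ)/def2-SVP in the gas phase for the acetoxy member, 16.9 kcal/mol, is higher than that for the 2-furyl member, 15.4 kcal/mol. Across the four members the calculation finds a range of 1.5 kcal/mol between the lowest and the highest value of the barrier in electronic energy above the separated molecules at ωB97M-V/def2-TZVP//B3LYP-D3(BJ)/def2-SVP in the gas phase in the series.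

Which other quantity changes from member to member alongside the barrier? Take one at a time, beginning with the energy of the whole reaction. In rising order of the reaction energy in electronic energy between the separate, relaxed molecules of the two sides at ωB97M-V/def2-TZVP//B3LYP-D3(BJ)/def2-SVP in the gas phase: the acetoxy member, -48.1 kcal/mol; the ethyl member, -46.2 kcal/mol, and the cyclopropyl member, -46.0 kcal/mol, about the same; the 2-furyl member, -43.8 kcal/mol.

A careful reader turns next to the reacting atoms themselves. What is the distance across C9-C1, the new bond on the carbon that carries the group? In rising order of the length of C9-C1 at the transition state: the ethyl member, 2.59 Å; the acetoxy member, 2.64 Å; the 2-furyl member, 2.69 Å, and the cyclopropyl member, 2.70 Å, about the same.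

A distance leaves the electrons open. Charges are IAO charges and bond orders are Wiberg bond orders in the IAO basis, at B3LYP-D3(BJ)/def2-SVP. What charge does C9 carry at the transition state? In rising order of the charge on C9 at the transition state: the 2-furyl member, -0.13 e; the cyclopropyl member, -0.09 e, and the ethyl member, -0.09 e, about the same; the acetoxy member, 0.07 e.

One more thing has to be known: where on the path does the saddle point lie? The transition state is early in all four members.

And which of the two new bonds has come further, member by member? Begin with the ring of three carbons: C7-C8 stands at 49% of its change in bond order at the transition state of the cyclopropyl member, and C9-C1 stands at 16% of its change in bond order. The open chain comes next: C7-C8 stands at 47% of its change in bond order at the transition state of the ethyl member, and C9-C1 stands at 18% of its change in bond order. Does the group joined through oxygen stand apart here? C7-C8 stands at 49% of its change in bond order at the transition state of the acetoxy member, and C9-C1 stands at 16% of its change in bond order. The ring of five atoms remains: C7-C8 stands at 48% of its change in bond order at the transition state of the 2-furyl member, and C9-C1 stands at 14% of its change in bond order.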